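A: The forecaster could see the drawn structures and which bonds change, and it could see no number of the calculation. The reaction as drawn is `c1cc2nc(oc2cc1)-c1c2n[c:2](c(cc2ccc1)C=O)[Cl:4].c1(cc[c:8](cc1)[O-:7])F>>O=Cc1[c:2]([O:7][c:8]2ccc(F)cc2)nc2c(-c3nc4ccccc4o3)cccc2c1.[Cl-:4]`.

B: What changes between the two sides?

A: C2-O7 forms and C2-Cl4 breaks. C2 carries Cl4, and it stands next to the ring nitrogen and next to the carbon that bears the formyl group. What happens here is an attack by an anionic nucleophile at a halogen-bearing aromatic carbon.

B: What did the forecaster make of those neighbours?

A: The forecaster reasoned that the ring nitrogen and the formyl group should both take up negative charge as O7 adds. It judged that this would spread the charge well.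

B: Would an adduct last?

A: The forecaster thought chloride would be a good leaving group, so any addition adduct should be shallow at best.

B: And the nucleophile, what height did that suggest?

A: The forecaster judged the phenoxide to be a fairly stabilised nucleophile. It reasoned that the two partners would be bound at the beginning by their mutual attraction, and that reaching the transition state would cost that arrangement. It thought the ring bearing C2 would be disturbed there. From these points the forecaster inferred one figure for the barrier.

B: And the geometry it committed to?

A: The forecaster pictured C2-Cl4 as stretched at the transition state. The forecaster pictured C2-O7 there as long beside a finished ether bond, and it thought the attack would be fairly early. It concluded with one figure for each distance.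

B: Now the calculation. What stands behind its numbers?

A: Both energies and geometries come from a neural network potential, OrbMol v2. Gas-phase free energy (1 atm, 298 K, Grimme's treatment of low modes) is meant, counted from the two partners' complex, except where stated. The barrier is that of one starting conformer.

B: How large is the barrier?

A: The climb comes out as an 8.1 kcal/mol barrier; the blind guess of 10.0 kcal/mol for the barrier was 1.9 kcal/mol too high.

B: And between the two sides?

A: Next comes a reaction energy that comes to -23.4 kcal/mol from start to end of the path, with the products still together as one complex.

B: Then the bonds. What do they look like at the saddle point?

A: GFN2-xTB gave charges and Wiberg bond orders. The saddle point has a bond order of 0.40 for C2-O7 at the saddle, beside a bond order of 1.22 for C8-O7.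

B: And the distance of C2-O7?

A: The optimised structures have C2-O7 of length 1.35 Å at the path's product end and a C2-O7 distance of 1.89 Å at the saddle point. The guess of 1.85 Å for C2-O7 was 0.04 Å too short.

B: What about the bond to chlorine?

A: The computed saddle point has a bond order of 0.91 for C2-Cl4. Its distances are a C2-Cl4 distance of 1.75 Å at the path's start and a C2-Cl4 distance of 1.78 Å in the transition state. The forecast of 1.95 Å for C2-Cl4 turned out 0.17 Å too long. The potential approximates ωB97M-V in def2-TZVPD. To agree with DFT on steps of this kind, the energy of the saddle point was lowered by three tenths of a kcal/mol.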